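The forecaster's first thought on seeing `C1(NC(=O)/C=C/C=C/C(=O)Nc2ccc(Cl)c(Cl)c2)CC(C)([N:1](CCC[CH2:4][Br:2])C(C1)(C)C)C>>N(C(=O)/C=C/C=C/C(Nc1ccc(Cl)c(Cl)c1)=O)C1CC([N+:1]2(C(C1)(C)C)[CH2:4]CCC2)(C)C.[Br-:2]` concerned N1: the forecaster reasoned that its lone pair would attack C4 from behind the carbon-bromine bond. As drawn, the step is a displacement of bromide by an amine of the same chain, which closes a ring. In the reactant, N1 belongs to a six-membered ring and carries a chain of four carbons that ends in C4 and Br2. Each ring carbon bonded to N1 bears two methyl groups. The ring carbon opposite N1 carries an amide nitrogen, and from there a diene runs between two amide carbonyl groups to a dichlorophenyl ring. N1-C4 forms and C4-Br2 breaks. The product is a spiro ammonium cation with a new five-membered ring, and bromide is the second product.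

The forecaster reasoned that a neutral molecule giving separating charges should pay for that separation in the barrier. The forecaster argued that the tether and the five-membered closure should lower the barrier, and that bromide should help as a good leaving group. The forecaster expected the four methyl groups beside N1 to raise the energy once N1 becomes four-coordinate. It reasoned that the short tether should also bend the attack below a straight line and cost some overlap. The forecaster expected C4-Br2 to be strongly stretched at the transition state, to allow the charge separation. It reasoned that N1-C4 should remain long there, given the methyl groups and the ring constraint. The forecaster concluded with one value for the barrier and one for each changing bond.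

A neural network potential named OrbMol v2 provided the energies and geometries. The scale is gas-phase free energy (1 atm, 298 K, low modes after Grimme), from the minimum at the start of the path, if nothing else is said. For this ring closure the computation shows a barrier of 28.5 kcal/mol. The blind forecast of 26.0 kcal/mol for the barrier ended up 2.5 kcal/mol too low. Next comes a reaction energy of 7.5 kcal/mol between the path's two minima, with the products still together as an ion pair. A single starting conformer stands behind the barrier.

How far have the two bonds changed at the transition state? Wiberg bond orders stem from GFN2-xTB. The saddle point has N1-C4 with a bond order of 0.31 at the saddle and C4-Br2 with a bond order of 0.55.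

Now the distances, beginning on the bromine side. The optimised reactant has a C4-Br2 distance of 1.95 Å at the reactant end, and the saddle point has C4-Br2 measuring 2.50 Å at the saddle point. The forecast of 2.60 Å for C4-Br2 turned out 0.10 Å too long. On the nitrogen side, the product has N1-C4 of length 1.54 Å at the end of the path, and the saddle point has N1-C4 of length 2.10 Å at the transition state. The guess of 2.05 Å for N1-C4 ended up 0.05 Å too short. The potential imitates ωB97M-V/def2-TZVPD. The uphill reaction energy belongs to the gas phase. A polar solvent stabilises the ammonium and bromide ions, and there such a ring closure runs downhill.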